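A: Start with what the forecaster could see. It had the two drawn structures, the bonds that change, the level, the medium and the questions. It had no number from the calculation.

B: Then give me the structures.

A: The reactant is `FC(F)/[CH:2]=[CH:6]/[O:1][CH2:4][CH:5]=[CH2:3]`, the product `FC(F)[C@H:2]([CH2:3][CH:5]=[CH2:4])[CH:6]=[O:1]`. O1 links the allyl carbon C4 to the vinyl carbon C6. C2 bears the difluoromethyl group. C3 is the methylene end of the allyl part.

B: And which bonds are at stake?

A: C2-C3 forms and O1-C4 breaks. C6-O1 rises to a double bond, and so does C4-C5. C2-C6 drops to a single bond, as does C5-C3. The reacting atoms make a ring of six atoms at the transition state, a chair.

B: How did the forecaster get from that to a barrier?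

A: The forecaster reasoned that the difluoromethyl group pulls electrons by induction but has no pi system of its own. It expected the group to leave the barrier close to that of the unsubstituted parent ether, perhaps somewhat below it. The forecaster thought that some negative character at C2 would be tolerated by that group, and it reasoned that the new carbonyl group would add driving force. The bare allyl part was expected to tip nothing.

B: What about the two lengths?

A: The forecaster argued that the bond to oxygen would be the weaker one, and that the arriving carbonyl pi bond should pay for its cleavage. It therefore expected O1-C4 to be clearly stretched while C2-C3 should still be long.

B: Where on the path did it put the saddle point?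

A: The forecaster judged that both bonds would stand about midway between bonded and nonbonded. Its guess for the transition state was central.

B: Now the calculation. Geometry before energy, please. How long is the forming bond?

A: The optimised saddle point has C2-C3 at 2.35 Å at the transition state, and at the far end stands C2-C3 at 1.54 Å at the product end of the path. On that distance: the blind forecast of 2.25 Å for C2-C3 at the transition state came out 0.10 Å too short, which counts as a hit.

B: Next the breaking bond.

A: It starts with O1-C4 at 1.43 Å at the reactant end of the path, and the saddle point shows O1-C4 at 1.92 Å at the transition state. The forecast of 1.95 Å for O1-C4 came out 0.03 Å too long, which counts as a hit.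

B: Lengths are one yardstick. How far along are the bonds by their orders?

A: A word on the definitions: the bond orders are of Wiberg's kind, in the IAO basis and the charges are IAO charges, at B3LYP-D3(BJ)/def2-SVP. By that count, C2-C3 stands at 30% of its change in bond order at the transition state, and O1-C4 stands at 53% of its change in bond order.

B: Which of the two has come further?

A: O1-C4 is further along than C2-C3 at the transition state.

B: What do the four bonds around the ring look like?

A: The vinyl ether side carries a C6-O1 bond order of 1.40 at the transition state and a C2-C6 bond order of 1.48. The allyl side carries a C4-C5 bond order of 1.38 and a C5-C3 bond order of 1.55.

B: Does any intermediate appear along the way?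

A: The path runs in one stage.

B: So how far along is the saddle point as a whole?

A: In the calculation, the two forming and breaking bonds have made 42% of their change in bond order on average at the transition state. As to its position, the blind forecast that the transition state would be central holds: the transition state is central.

B: That leaves the energies. What is the convention?

A: For everything that comes now, the level is ωB97M-V/def2-TZVP//B3LYP-D3(BJ)/def2-SVP in the gas phase and the energies are given in enthalpy, unless something else is named; a barrier is counted from the reactant at its lowest located minimum.

B: Take the reaction energy, then the barrier.

A: Between the two ends the calculation finds a reaction energy in enthalpy between the separate, relaxed molecules of the two sides at ωB97M-V/def2-TZVP//B3LYP-D3(BJ)/def2-SVP in the gas phase that comes to -16.4 kcal/mol.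

B: And the climb to the chair?

A: It comes out as a barrier of 31.2 kcal/mol in enthalpy above the reactant at its lowest located minimum at ωB97M-V/def2-TZVP//B3LYP-D3(BJ)/def2-SVP in the gas phase. Regarding this height, the blind forecast of 29.0 kcal/mol for the barrier in enthalpy above the reactant at its lowest located minimum at ωB97M-V/def2-TZVP//B3LYP-D3(BJ)/def2-SVP in the gas phase came out 2.2 kcal/mol too low.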